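In the reaction `O=[C:7]=[CH:1]F.CCOC[CH:4]=[O:9]>>CCOC[C@@H:4]1[C@H:1](F)[C:7](=O)[O:9]1`, a fluorine atom and a hydrogen atom stand on C1, and the adjacent C7 bears a doubly bonded oxygen atom on the side opposite C1. As drawn, from left to right, this step is a [2+2] cycloaddition of a ketene with a carbonyl compound to a beta-lactone.

The ketene `O=[C:7]=[CH:1]F` has two cumulated double bonds, C1 to C7 and C7 to its oxygen, and C7 carries no hydrogen. The carbonyl partner `CCOC[CH:4]=[O:9]` is an aldehyde: C4 bears one hydrogen atom and a methylene group, and O9 is the carbonyl oxygen, double bonded to C4. That methylene group links C4 to an ethoxy group, so an ether oxygen stands on the carbon adjacent to C4, and none of the bonds of the ethoxymethyl chain appears among those that change. Four bonds between labelled atoms are involved. Two bonds form: C1-C4 is a new bond between the fluorine-bearing carbon and the aldehyde carbon, and C7-O9 is a new bond between the central carbon of the ketene and the aldehyde oxygen. C1-C7 drops to a single bond, and C4-O9 drops to a single bond. What is new in `CCOC[C@H:4]1[O:9][C:7](=O)[C@H:1]1F` is a four-membered ring of C1, C4, O9 and C7, in which C7 is a carbonyl carbon with its oxygen outside the ring, C1 bears fluorine and hydrogen, and C4 bears hydrogen and the ethoxymethyl chain. C1 and C4 each have four different substituents, and the product is drawn with a defined configuration at both.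

Counted from the separated molecules: electronic energies, gas phase, geometries from B3LYP-D3(BJ)/def2-SVP throughout. -0.5 kcal/mol: by so much this step's barrier moves from M06-2X/def2-TZVP, 13.1 kcal/mol, to ωB97M-V/def2-TZVP, 12.6 kcal/mol. Eight of ten of the 357 steps of its class computed alike show a move between -1.3 kcal/mol and 0.0 kcal/mol, with a median of -0.9 kcal/mol: this step lies inside that span. Add the class's median to a barrier at M06-2X/def2-TZVP: in eight of ten or more of these steps the sum lay within 0.9 kcal/mol of the barrier at ωB97M-V/def2-TZVP; on a next step of the class allow for as much. This step's own sum, 12.2 kcal/mol, misses its barrier at ωB97M-V/def2-TZVP by 0.4 kcal/mol: within the allowance.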